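I start with the drawing. The methyl member is this reaction: `C[C:9]#[N+:6][S-:1].C[C:2](C)=[CH:5]CC#N>>C[C:9]1=[N:6][S:1][C:2](C)(C)[C@@H:5]1CC#N`. In `C[C:9]#[N+:6][S-:1]` the atoms C9, N6 and S1 sit in a row, with a positive charge drawn on N6 and a negative one on S1. C9 bears a methyl group. The other molecule is the alkene `C[C:2](C)=[CH:5]CC#N`, with C2 double-bonded to C5. C2 carries two methyl groups. C5 carries one hydrogen and the cyanomethyl arm. C9-C5 forms. S1-C2 forms in the same step. The drawn product `CC1=NSC(C)(C)[C@@H]1CC#N` holds a five-membered ring.

Now the one change. The hydrogen member starts from `[CH:9]#[N+:6][S-:1]`, with a hydrogen on C9. The alkene stays as it is. The change therefore sits on an atom that gains a bond.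

Before any number, I take the forecaster's reasoning. The forecaster thought the electronic effect of the methyl group would be small. The forecaster reasoned that a methyl group on C9 would hinder the approach to the cyanomethyl-bearing C5. It reasoned that the methyl group would also stabilize the linear starting molecule, and that this gain would be partly lost as C9 bends. The forecaster expected the hydrogen member to have the lower barrier. It guessed a size for the gap as well.

Barriers are counted from the separated molecules; unless something else is named they are given in electronic energy, in the gas phase, at ωB97M-V/def2-TZVP//B3LYP-D3(BJ)/def2-SVP. The blind forecast that the hydrogen member would have the lower barrier holds: the barrier in electronic energy above the separated molecules at ωB97M-V/def2-TZVP//B3LYP-D3(BJ)/def2-SVP in the gas phase for the methyl member, 10.9 kcal/mol, is higher than that for the hydrogen member, 9.8 kcal/mol. As to the size of the gap, the blind forecast of 1.5 kcal/mol for the gap by which the hydrogen member would lie below the other, both barriers taken in electronic energy above the separated molecules at ωB97M-V/def2-TZVP//B3LYP-D3(BJ)/def2-SVP in the gas phase, came out 0.4 kcal/mol too large, which counts as a hit. Side by side, the barrier in electronic energy above the separated molecules at ωB97M-V/def2-TZVP//B3LYP-D3(BJ)/def2-SVP in the gas phase of the methyl member lies 1.1 kcal/mol above that of the hydrogen member.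

Now I look inside the transition states. The bond orders are of Wiberg's kind, in the IAO basis, at B3LYP-D3(BJ)/def2-SVP. C9 is where the change sits. I ask about C9-C5. The two members are about the same in the C9-C5 distance and the mean share of their change in bond order that the two forming bonds have made, all at the transition state.

Then S1-C2, at the other end of the chain. S1-C2 at the transition state of the methyl member, 2.73 Å, is shorter than that bond at the transition state of the hydrogen member, 2.86 Å.

How evenly do the two bonds change? The methyl member comes to a synchronicity of 0.93 at the transition state of the methyl member. The hydrogen member comes to a synchronicity of 0.88 at the transition state of the hydrogen member.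

Where on the path do these saddle points sit? The transition state is early in both members.

Where does the step end? The reaction energy in electronic energy between the separate, relaxed molecules of the two sides at ωB97M-V/def2-TZVP//B3LYP-D3(BJ)/def2-SVP in the gas phase for the methyl member, -48.9 kcal/mol, is higher than that for the hydrogen member, -51.8 kcal/mol.

How does the S1-C2 distance at the transition state go with the barrier in this pair?

In this pair the lower barrier in electronic energy above the separated molecules at ωB97M-V/def2-TZVP//B3LYP-D3(BJ)/def2-SVP in the gas phase goes with the longer S1-C2 distance at the transition state.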